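Question: what barrier and what reaction energy does `[CH2:4]=[N+:3]=[N-:2].COc1ccc(N=[C:6]=[S:5])cc1>>COc1ccc(/N=[C:6]2\[CH2:4][N:3]=[N:2][S:5]2)cc1` have at each of several levels of theory, on one set of structures?

The bonds change in a ring of five reacting atoms at the saddle point: C4, N3, N2, S5 and C6. C4 is the methylene carbon of the diazo compound and N2 is its terminal nitrogen; C6 is the central carbon of the isothiocyanate group and S5 is its sulfur. As drawn, from left to right, this step is a 1,3-dipolar cycloaddition of a diazo compound to an isothiocyanate. Two bonds form, C4-C6 and N2-S5. C4-N3 drops to a single bond, and C6-S5 drops to a single bond. In the drawn product, the nitrogen that carries the methoxyphenyl group keeps its double bond to C6.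

The saddle point and the minima on both sides were optimised at B3LYP-D3(BJ)/def2-SVP, and every other level is a single point on those structures. How high is the barrier at each level? What reaction energy goes with each? How far does each single point stand from the geometry's own level?

Here the level is B3LYP-D3(BJ)/def2-SVP in the gas phase, energies are told in electronic energy and a barrier is measured from the separated molecules, save where something else is named. The calculation starts from a 15.7 kcal/mol barrier at B3LYP-D3(BJ)/def2-SVP in the gas phase, in electronic energy, above the separated molecules. The first single point comes to a 16.8 kcal/mol barrier at B3LYP-D3(BJ)/def2-TZVP//B3LYP-D3(BJ)/def2-SVP in the gas phase, in electronic energy, above the separated molecules. The second arrives at a 15.0 kcal/mol barrier at M06-2X/6-31G(d)//B3LYP-D3(BJ)/def2-SVP in the gas phase, in electronic energy, above the separated molecules. The third yields an 18.8 kcal/mol barrier at M06-2X/def2-TZVP//B3LYP-D3(BJ)/def2-SVP in the gas phase, in electronic energy, above the separated molecules. The fourth brings a 16.9 kcal/mol barrier at ωB97M-V/def2-TZVP//B3LYP-D3(BJ)/def2-SVP in the gas phase, in electronic energy, above the separated molecules.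

Now the reaction energies. For the geometry's own level, the computed value is a reaction energy of -6.9 kcal/mol at B3LYP-D3(BJ)/def2-SVP in the gas phase, in electronic energy, between the separate, relaxed molecules of the two sides. The first single point has a reaction energy of -7.0 kcal/mol at B3LYP-D3(BJ)/def2-TZVP//B3LYP-D3(BJ)/def2-SVP in the gas phase, in electronic energy, between the separate, relaxed molecules of the two sides. The second comes to a reaction energy of -14.1 kcal/mol at M06-2X/6-31G(d)//B3LYP-D3(BJ)/def2-SVP in the gas phase, in electronic energy, between the separate, relaxed molecules of the two sides. The third arrives at a reaction energy of -9.3 kcal/mol at M06-2X/def2-TZVP//B3LYP-D3(BJ)/def2-SVP in the gas phase, in electronic energy, between the separate, relaxed molecules of the two sides. The fourth yields a reaction energy of -14.1 kcal/mol at ωB97M-V/def2-TZVP//B3LYP-D3(BJ)/def2-SVP in the gas phase, in electronic energy, between the separate, relaxed molecules of the two sides.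

That leaves the shifts of the barrier, in the same order. For the first single point, set against B3LYP-D3(BJ)/def2-SVP, B3LYP-D3(BJ)/def2-TZVP//B3LYP-D3(BJ)/def2-SVP raises the barrier, counted from the separated molecules, by 1.1 kcal/mol; both barriers are in electronic energy in the gas phase. For the second, set against B3LYP-D3(BJ)/def2-SVP, M06-2X/6-31G(d)//B3LYP-D3(BJ)/def2-SVP moves the barrier, counted from the separated molecules, by 0.7 kcal/mol: the two values count as about the same; both barriers are in electronic energy in the gas phase. For the third, set against B3LYP-D3(BJ)/def2-SVP, M06-2X/def2-TZVP//B3LYP-D3(BJ)/def2-SVP raises the barrier, counted from the separated molecules, by 3.1 kcal/mol; both barriers are in electronic energy in the gas phase. And for the fourth, set against B3LYP-D3(BJ)/def2-SVP, ωB97M-V/def2-TZVP//B3LYP-D3(BJ)/def2-SVP raises the barrier, counted from the separated molecules, by 1.2 kcal/mol; both barriers are in electronic energy in the gas phase.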